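`O=c1o[cH:2][c:7](-c2ccccc2)[cH:3][cH:9]1.FC(F)(F)[C:5]#[CH:1]>>O=C1O[C@@H:2]2[C:7](c3ccccc3)=[CH:3][C@H:9]1[CH:1]=[C:5]2C(F)(F)F`

`O=c1o[cH:2][c:7](-c2ccccc2)[cH:3][cH:9]1.C[C:5]#[CH:1]>>C[C:5]1=[CH:1][C@H:9]2C(=O)O[C@@H:2]1[C:7](c1ccccc1)=[CH:3]2`

Read from left to right, both reactions drawn here are of one class: each is a Diels-Alder reaction of a 2-pyrone with an alkyne.

One change separates the two drawings: C5 of the alkyne carries a trifluoromethyl group in the trifluoromethyl member and a methyl group in the methyl member. The rest I can note once for both. The pyrone is a six-membered cyclic ester. Going round the ring from the carbonyl carbon, I meet C9, C3, C7, C2 and then the ring oxygen, which closes back onto the carbonyl carbon. C7 carries a phenyl group. The partner is a terminal alkyne: C1 carries a hydrogen, C5 carries the varied group.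

Two new bonds form, C9-C1 and C2-C5, and no bond is drawn as breaking. Inside the pyrone ring, C3-C7 rises to a double bond, C9-C3 drops to a single bond, and C7-C2 drops to a single bond. The alkyne's C1-C5 goes from a triple bond to a double bond. So the varied group sits directly on a reacting atom: C5 is one end of the new bond C2-C5.

Each product is a bridged bicyclic lactone with C2 and C9 as the bridgeheads. Three two-atom bridges join them: the ring oxygen with the carbonyl carbon, C7 with C3, and C5 with C1. The phenyl group stays on C7, and the varied group stays on C5.

Which barrier is the lower is said only for gaps over 1.0 kcal/mol; both media are asked on one set of geometries, optimised in the gas phase; both members' barriers are counted from the separated molecules; electronic energy and the level B3LYP-D3(BJ)/def2-SVP hold for every barrier here.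

The trifluoromethyl member's barrier stands at 12.8 kcal/mol and the methyl member's at 18.9 kcal/mol in the gas phase: the trifluoromethyl member has the lower one, by 6.1 kcal/mol.

In a conductor-like polarizable continuum model of toluene the calculation gives 13.1 kcal/mol for the trifluoromethyl member and 19.5 kcal/mol for the methyl member; the trifluoromethyl member's is the lower by 6.4 kcal/mol.

Going from the gas phase to the conductor-like model of toluene, the barrier of the trifluoromethyl member moves by +0.3 kcal/mol, that of the methyl member by +0.6 kcal/mol; with its sign, as the methyl member's barrier less the trifluoromethyl member's, the gap reads +6.1 kcal/mol and then +6.4 kcal/mol: a move of 0.3 kcal/mol.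

For the 533 pairs counted in this class, which 315 reactions make up, a gap moves by 0.2 kcal/mol in the median where a barrier moves by 0.7 kcal/mol (sizes alone), and by 0.5 kcal/mol or less in eight pairs of ten; among the 344 pairs with a called gap in the gas phase the order is the same in the conductor-like model of toluene for 320, the other way round for none and too close to call for 24; this pair is one of those counted.

Turning to a further pair of the class, carry the gap over from the gas phase to the conductor-like model of toluene unchanged and allow 0.5 kcal/mol, which covers eight cases of ten; a barrier by itself moves by 0.7 kcal/mol in the median, at least twice as far as a gap (0.2 kcal/mol); these numbers leave aside how near the continuum model comes to the truth.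

Here the gap moves by 0.3 kcal/mol and so lies within the 0.5 kcal/mol that eight of ten keep; and the order stands: the lower barrier is the trifluoromethyl member's in the gas phase and in the conductor-like model of toluene.

How often such an estimate holds was counted on some computed cases of the class; for further cases it may hold less often.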